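`Cl[C:6]([CH:7]=[CH2:4])=[CH2:3].CNC(=O)[CH:5]=[CH2:9]>>CNC(=O)[C@H:5]1[CH2:4][CH:7]=[C:6](Cl)[CH2:3][CH2:9]1`

`C[C:6]([CH:7]=[CH2:4])=[CH2:3].CNC(=O)[CH:5]=[CH2:9]>>CNC(=O)[C@H:5]1[CH2:4][CH:7]=[C:6](C)[CH2:3][CH2:9]1`

Taken from left to right as drawn, each of the two reactions is a Diels-Alder reaction.

The chloro member and the methyl member start from the same amide partner: a carbon-carbon double bond between C5 and C9, with the methylcarbamoyl group on C5. Beside it on the left-hand side stands a diene, the four-carbon chain C3, C6, C7, C4, with its double bonds at C6-C3 and C4-C7. On the right-hand side of each reaction stands one molecule, a six-membered ring running C5, C4, C7, C6, C3, C9. That ring has two bonds that the left-hand side lacks: C4-C5 forms and C3-C9 forms. The double bonds C4-C7, C6-C3 and C5-C9 are gone: each drops to a single bond. C7-C6, a single bond on the left, rises to a double bond. The changed group sits on C6. In the chloro member C6 carries a chlorine atom on both sides of the arrow; in the methyl member that place holds a methyl group. C6 is itself an atom whose bonds change, through C7-C6 and C6-C3, and on the right-hand side it stands next to C3, one end of the new bond C3-C9.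

Which member has the lower, that is the more negative, reaction energy is said only for differences above 1.0 kcal/mol; either member's reaction energy is a difference between the separate, relaxed molecules of the two sides: right-hand side less left-hand side; the four reaction energies are electronic energies, computed for the gas phase; reactants and products keep the structures optimised at B3LYP-D3(BJ)/def2-SVP, at whichever level their energy is computed.

The chloro member's reaction energy at B3LYP-D3(BJ)/def2-SVP amounts to -47.7 kcal/mol, the methyl member's to -46.7 kcal/mol, 1.0 kcal/mol from each other: no lower member is named.

At B3LYP-D3(BJ)/def2-TZVP the reaction energy of the chloro member is -40.6 kcal/mol and that of the methyl member -39.1 kcal/mol: a difference of 1.5 kcal/mol, and the chloro member lies lower.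

The difference, the methyl member's reaction energy less the chloro member's, is what a formal exchange would cost or give: the methyl member's reaction forwards together with the chloro member's backwards.

The shifts from B3LYP-D3(BJ)/def2-SVP to B3LYP-D3(BJ)/def2-TZVP are +7.1 kcal/mol (the chloro member) and +7.6 kcal/mol (the methyl member); the difference was +1.0 kcal/mol and becomes +1.5 kcal/mol: a change of 0.5 kcal/mol.

Within the class (3,580 counted pairs from 3,825 reactions), 0.4 kcal/mol is the median size of a difference's change, 7.7 kcal/mol that of a reaction energy's shift; in eight pairs out of ten the change is 0.9 kcal/mol or less; a lower member can be named at B3LYP-D3(BJ)/def2-SVP in 2,304 pairs: at B3LYP-D3(BJ)/def2-TZVP the same member is lower in 2,049, the other in 27, and the call is too close in 228; the pairs counted for the class include this pair.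

If a further pair from the class is to be judged, no correction is applied: the difference at B3LYP-D3(BJ)/def2-SVP is taken over at B3LYP-D3(BJ)/def2-TZVP, and eight times out of ten that misses by 0.9 kcal/mol or less; the lower member stays the lower in 2,049 of 2,304 pairs that can be ranked; single reaction energies are shifted at least twice as much, 7.7 kcal/mol against 0.4 kcal/mol in the median; the accuracy of either level is not what these counts test.

For this pair the rule is off by 0.5 kcal/mol, a miss within the 0.9 kcal/mol that covers eight pairs in ten; no ranking can be given at B3LYP-D3(BJ)/def2-SVP; at B3LYP-D3(BJ)/def2-TZVP the chloro member is the lower.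

How often such an estimate holds was counted on some computed cases of the class; for further cases it may hold less often.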